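`C1CC[C:5]2(C1)[O:7][O:6][O:4][CH2:8]2`

The question is which bonds change between which atoms in this step, and what the calculation gives for its barrier. As drawn, C5 carries two methylene groups of a cyclopentane ring, and C8 is a methylene end with two hydrogens: `C1CC[C:5]2(C1)[O:7][O:6][O:4][CH2:8]2>>[O:4]=[CH2:8].C1CC[C:5](=[O+:7][O-:6])C1`. As drawn, from left to right, this step is a cycloreversion of a primary ozonide to a carbonyl oxide and a carbonyl compound. In the reactant, C5 is shared by the cyclopentane ring and a five-membered ring of C5, O7, O6, O4 and C8, with three oxygens in a row. The bonds C5-C8 and O6-O4 break. C5-O7 rises to a double bond, and O4-C8 rises to a double bond. O4 and C8 leave as formaldehyde. The other product is the carbonyl oxide of cyclopentanone: O7 carries a formal positive charge and O6, the terminal oxygen, a formal negative charge. No structure was relaxed in a solvent model: each such model acts on the gas-phase geometries as they are; barriers are heights above the reactant at its lowest located minimum; one level serves throughout, B3LYP-D3(BJ)/def2-SVP, and the energies are electronic. In the gas phase this step's barrier is 13.9 kcal/mol; in a conductor-like polarizable continuum model of toluene it is 12.2 kcal/mol: the change of medium shifts the barrier by -1.7 kcal/mol. Among the steps counted for the class, 32 in all, the barrier shifts by a median of -1.6 kcal/mol, in eight of ten steps by -1.8 kcal/mol to -1.2 kcal/mol; this step belongs to those counted and lies within that span. Should a further step of the class come up, the barrier in the gas phase less 1.6 kcal/mol serves as the estimate of the one in the conductor-like model of toluene; the margin that goes with the estimate is 0.4 kcal/mol (so far does the span reach from its median); the margin is on the shift alone, not on how true the continuum model is. For the step at hand, 13.9 kcal/mol less 1.6 kcal/mol gives 12.3 kcal/mol; the calculation in the conductor-like model of toluene gives 12.2 kcal/mol, and that leaves 0.1 kcal/mol, inside the margin; had nothing been taken off, 1.7 kcal/mol would lie between the two.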